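Look at the two molecules in front of you: the diene `[CH2:4]=[CH:7][C:9](=[CH2:6])Br`, with bromine on C9, and the alkene `[CH2:1]=[C:3](Cl)C(=O)OC`, with chlorine and the ester group both on C3. Four named paths leave from these same two starting structures. What differs between them? Begin with the atoms. The diene offers its two ends, C4 and C6, and the alkene offers C1 and C3. Two bonds form, and you can pair those ends in two ways.

On the meta paths, C4-C1 and C6-C3 form. The exo meta path, with its labels, reads `Br[C:9]([CH:7]=[CH2:4])=[CH2:6].COC(=O)[C:3](Cl)=[CH2:1]>>COC(=O)[C@:3]1(Cl)[CH2:6][C:9](Br)=[CH:7][CH2:4][CH2:1]1`. Walk around the new ring of `COC(=O)[C@@:3]1(Cl)[CH2:1][CH2:4][CH:7]=[C:9](Br)[CH2:6]1` and you find one ring atom, C6, between C3 and C9. On the para paths, C4-C3 and C6-C1 form. The exo para path, with its labels, reads `Br[C:9]([CH:7]=[CH2:4])=[CH2:6].COC(=O)[C:3](Cl)=[CH2:1]>>COC(=O)[C@:3]1(Cl)[CH2:4][CH:7]=[C:9](Br)[CH2:6][CH2:1]1`. In `COC(=O)[C@:3]1(Cl)[CH2:4][CH:7]=[C:9](Br)[CH2:6][CH2:1]1`, C3 and C9 stand opposite each other in the ring.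

What do all four share? In each one the reacting atoms form a ring of six atoms at the transition state, with the diene s-cis. The drawn structures also show the same bookkeeping every time: C7-C9 rises to a double bond, while C4-C7, C9-C6 and the bond between C1 and C3 each drop to a single bond. Each pairing then comes in two shapes, exo and endo. That gives you exo meta, endo meta, exo para and endo para.

Two questions stay open. How high is the barrier on each path? And how do the two new bonds compare at each transition state?

You need a yardstick for the bonds: bond orders are Wiberg bond orders in the IAO basis, at B3LYP-D3(BJ)/def2-SVP. Take the exo meta path. Here C4-C1 stands at 45% of its change in bond order at the transition state of the exo meta path, and C6-C3 stands at 25% of its change in bond order. Now for the energies. Barriers are counted from the separated molecules; unless something else is named they are given in electronic energy, in the gas phase, at ωB97M-V/def2-TZVP//B3LYP-D3(BJ)/def2-SVP. The exo meta path has an 18.2 kcal/mol barrier in electronic energy above the separated molecules at ωB97M-V/def2-TZVP//B3LYP-D3(BJ)/def2-SVP in the gas phase on the exo meta path.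

Keep the meta pairing and change the shape. On the endo meta path, C4-C1 stands at 45% of its change in bond order at the transition state of the endo meta path, and C6-C3 stands at 24% of its change in bond order. This path has a 17.2 kcal/mol barrier in electronic energy above the separated molecules at ωB97M-V/def2-TZVP//B3LYP-D3(BJ)/def2-SVP in the gas phase on the endo meta path.

Now change the pairing. On the exo para path, C4-C3 stands at 21% of its change in bond order at the transition state of the exo para path, and C6-C1 stands at 48% of its change in bond order. The calculation comes to a 17.4 kcal/mol barrier in electronic energy above the separated molecules at ωB97M-V/def2-TZVP//B3LYP-D3(BJ)/def2-SVP in the gas phase on the exo para path. Last comes the endo shape of the same pairing. On the endo para path, C4-C3 stands at 20% of its change in bond order at the transition state of the endo para path, and C6-C1 stands at 48% of its change in bond order. This path shows a 16.8 kcal/mol barrier in electronic energy above the separated molecules at ωB97M-V/def2-TZVP//B3LYP-D3(BJ)/def2-SVP in the gas phase on the endo para path.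

Where does that leave you? Set the two endo paths side by side: the barrier in electronic energy above the separated molecules at ωB97M-V/def2-TZVP//B3LYP-D3(BJ)/def2-SVP in the gas phase of the endo para path and that of the endo meta path lie 0.4 kcal/mol apart, which counts as about the same. The endo para path and the endo meta path lie too close to name a winner. Now hold the para pairing and compare its two shapes: the barrier in electronic energy above the separated molecules at ωB97M-V/def2-TZVP//B3LYP-D3(BJ)/def2-SVP in the gas phase of the endo para path and that of the exo para path lie 0.6 kcal/mol apart, which counts as about the same. Across all four, the calculation shows a range of 1.4 kcal/mol between the lowest and the highest value of the barrier in electronic energy above the separated molecules at ωB97M-V/def2-TZVP//B3LYP-D3(BJ)/def2-SVP in the gas phase in the series.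

What sets the transition states apart? Ask about their position on the path. The transition state is early in all four paths. How evenly do the two new bonds form? In rising order of the synchronicity at the transition state: the endo para path, 0.58, and the exo para path, 0.61, about the same; the endo meta path, 0.70, and the exo meta path, 0.71, about the same. Which bond has come further in each case? On the two meta paths, C4-C1 is further along than C6-C3 at the transition state of the exo meta path, and at the transition state of the endo meta path, C4-C1 is further along than C6-C3. On the two para paths, at the transition state of the exo para path, C6-C1 is further along than C4-C3, and at the transition state of the endo para path, C4-C3 is less advanced than C6-C1.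

What about the overall energy change from the separate molecules to each product? In rising order of the reaction energy in electronic energy between the separate, relaxed molecules of the two sides at ωB97M-V/def2-TZVP//B3LYP-D3(BJ)/def2-SVP in the gas phase: the endo para path, -50.8 kcal/mol, and the endo meta path, -50.5 kcal/mol, and the exo para path, -50.2 kcal/mol, and the exo meta path, -50.0 kcal/mol, about the same.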